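Look first at what sits around the reacting atoms in `O=[N+]([O-])c1ccc([C:5]2=[CH:7][CH2:4][CH:9]=[CH:6][CH2:3]2)cc1`. The six-membered ring carries a para-nitrophenyl group on C5. C5 is bonded to C7 and to C3, and C3 is one of the two saturated ring carbons. The other is C4, bonded to C7 and C9 and across the ring from C3. C3 holds H3 and C4 holds H4. What has to change? H4-H3 forms; H4-C4 and C3-H3 break. The ring comes out as the second benzene ring of `O=[N+]([O-])c1ccc(-c2ccccc2)cc1`, and `[H][H]` leaves.

The step drawn here, read from left to right, is a loss of dihydrogen from a cyclohexa-1,4-diene to an arene.

What would you predict from this drawing alone? From the structures one would expect the two hydrogens to leave in one cycle of six moving electrons. The forecaster reasoned that two strong carbon-hydrogen bonds must stretch before the new bond pays anything back. That stretching should be the cost of the barrier. Aromatization should push the reaction downhill. The forecaster argued that two carbon-hydrogen bonds would be traded for one hydrogen-hydrogen bond weaker than their sum. It concluded that the net change should stay on the downhill side.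

How high is the barrier, then? You need the convention before you need the number. The level is ωB97M-V/def2-TZVP//B3LYP-D3(BJ)/def2-SVP in the gas phase and the energies are given in electronic energy, unless something else is named; a barrier is counted from the reactant at its lowest located minimum.

For this saddle point the calculation gives a barrier in electronic energy above the reactant at its lowest located minimum at ωB97M-V/def2-TZVP//B3LYP-D3(BJ)/def2-SVP in the gas phase that comes to 49.5 kcal/mol. The blind forecast of 47.0 kcal/mol for the barrier in electronic energy above the reactant at its lowest located minimum at ωB97M-V/def2-TZVP//B3LYP-D3(BJ)/def2-SVP in the gas phase came out 2.5 kcal/mol too low.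

And how far apart do the two sides of the arrow lie? The step has a reaction energy in electronic energy between the separate, relaxed molecules of the two sides at ωB97M-V/def2-TZVP//B3LYP-D3(BJ)/def2-SVP in the gas phase that comes to 0.8 kcal/mol. As for the energy of the whole step, the blind forecast of -6.0 kcal/mol for the reaction energy in electronic energy between the separate, relaxed molecules of the two sides at ωB97M-V/def2-TZVP//B3LYP-D3(BJ)/def2-SVP in the gas phase came out 6.8 kcal/mol too low.

Now return to the saddle point and leave the structures alone: only the kind of energy changes from here on. The first rung of the ladder brings in the vibrational ground level, and there you find a barrier in electronic energy with zero-point energy above the reactant at its lowest located minimum at ωB97M-V/def2-TZVP//B3LYP-D3(BJ)/def2-SVP in the gas phase that comes to 44.9 kcal/mol. The next rung gives a barrier in enthalpy above the reactant at its lowest located minimum at ωB97M-V/def2-TZVP//B3LYP-D3(BJ)/def2-SVP in the gas phase that comes to 44.4 kcal/mol. What does free energy do? The calculation has a barrier in free energy (harmonic, 1 atm) above the reactant at its lowest located minimum at ωB97M-V/def2-TZVP//B3LYP-D3(BJ)/def2-SVP in the gas phase that comes to 45.6 kcal/mol. A different treatment of the soft vibrations gives a barrier in free energy (low modes after Grimme, 1 atm) above the reactant at its lowest located minimum at ωB97M-V/def2-TZVP//B3LYP-D3(BJ)/def2-SVP in the gas phase that comes to 45.5 kcal/mol.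

One choice remains. The standard state of a free energy for dissolved species is a fixed reference concentration in moles per litre at which every species is counted, in place of a fixed gas pressure. On that footing you reach a barrier in free energy (harmonic, 1 M) above the reactant at its lowest located minimum at ωB97M-V/def2-TZVP//B3LYP-D3(BJ)/def2-SVP in the gas phase that comes to 45.6 kcal/mol. The last rung, with the soft vibrations treated the other way, is a barrier in free energy (low modes after Grimme, 1 M) above the reactant at its lowest located minimum at ωB97M-V/def2-TZVP//B3LYP-D3(BJ)/def2-SVP in the gas phase that comes to 45.5 kcal/mol.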